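`[Au+:4]<-1(<-[P:2](C(C)C)(C(C)C)C(C)C)<-[C:3](c2cc(ccc2[NH2:5])C(=O)OCN2S(=O)(=O)c3c(C2=O)cccc3)#[C:1]1C`

The gold atom Au4 is bonded to the phosphorus atom P2 and held side-on by the alkyne carbons C3 and C1: `[Au+:4]<-1(<-[P:2](C(C)C)(C(C)C)C(C)C)<-[C:3](c2cc(ccc2[NH2:5])C(=O)OCN2S(=O)(=O)c3c(C2=O)cccc3)#[C:1]1C>>[Au:4](<-[P:2](C(C)C)(C(C)C)C(C)C)[C:3]1c2cc(ccc2[NH2+:5][C:1]=1C)C(=O)OCN1C(=O)c2ccccc2S1(=O)=O`. An arrow in the drawing shows a ligand atom that lends electrons to the metal, and neighbouring carbons with arrows are held side-on as one unit. The ligands on Au4 at the start include triisopropylphosphine. OrbMol v2 (a neural network potential) yielded energies and structures. The alkyne carbon C3 bears a benzene ring with the amino nitrogen N5 on the neighbouring ring carbon, and C1 bears a methyl group. Para to N5, the ring carries an ester whose oxygen leads through a methylene group to the nitrogen of a cyclic sulfonyl imide fused to a second benzene ring. What happens here is the attack of an ortho heteroatom on an aryl alkyne bound to gold. In the drawing C1-N5 forms, and Au4-C1 breaks. The end structure contains a new five-membered ring made up of N5, C1, C3 and the ring carbons that join C3 to N5, with Au4 bonded to C3 and N5 present as an ammonium nitrogen. The whole is a singly charged cation, taken without a counterion.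

The forecaster was given the structures, the type of step, the method and a remark on the start, and no number. The forecaster reasoned that the phosphine donated strongly to the cationic gold and tempered the pull on the alkyne, yet left its activation substantial, while the bulk of the ligand stayed away from the reacting edge. It judged N5 a poor nucleophile, weakened by the ester para to it and slightly further by the remote imide-like group. The methyl group on C1 seemed to add some hindrance while helping to carry positive charge, and the aryl tether held N5 near C1 in a strained endo arrangement. The forecaster reasoned that closure required gold to slip from its side-on position to a firm single bond at C3, taking it well away from C1, and that the alkyne had to bend strongly within the tether. With nothing in the gas phase to support the developing ammonium centre and no base to remove a proton, it judged the step only mildly downhill or thermoneutral, which placed the saddle point somewhat late but with the forming bond still long. Weighing strong activation against a poor nucleophile and ring strain, the forecaster settled on a moderate barrier.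

OrbMol v2 was fitted to ωB97M-V/def2-TZVPD; a small network trained at that level on similar steps corrected its electronic energies. Zero-point energy is left out of the electronic energies. Gas-phase electronic energy is meant, measured from the starting minimum. Ring closure takes a climb of 17.4 kcal/mol to the saddle point. One initial conformer stands behind the barrier. For the barrier the forecast was 16.0 kcal/mol, 1.4 kcal/mol too low. The end minus the start is -0.8 kcal/mol, too little to call one the lower.

The geometry follows the alkyne unit and the gold centre along the path. In the first minimum C3-C1 is 1.23 Å, at the transition state 1.26 Å, in the second minimum 1.33 Å. In the first minimum the angle Au4-C3-C1 is 75°, at the transition state 114°, in the second minimum 134°. Au4-C3 goes from 2.29 Å in the first minimum to 2.11 Å at the saddle and to 2.07 Å in the second minimum. At the saddle point the angle P2-Au4-C3 is 170°, in the second minimum 172°. The forming bond comes next. C1-N5 is 2.29 Å at the transition state and 1.53 Å in the second minimum. The guess for C1-N5 at the transition state, 2.00 Å, was 0.29 Å too short. The bond leaving the metal completes the picture. In the first minimum Au4-C1 is 2.30 Å, at the transition state 2.86 Å, in the second minimum 3.14 Å. The guess of 2.70 Å for Au4-C1 at the saddle proved 0.16 Å too short.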